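The acetyl member is drawn as `CC(=O)[CH:9]=[N+:1]=[N-:7].CCS(=O)(=O)[C:5]#[N:6]>>CCS(=O)(=O)[C:5]1=[N:6][N:7]=[N:1][C@H:9]1C(C)=O`, and the hydrogen member as `[CH2:9]=[N+:1]=[N-:7].CCS(=O)(=O)[C:5]#[N:6]>>CCS(=O)(=O)[C:5]1=[N:6][N:7]=[N:1][CH2:9]1`.

Read from left to right, both reactions drawn here are of one class: each is a 1,3-dipolar cycloaddition of a diazo compound to a cyano group.

The cyano partner is the same in the acetyl member and the hydrogen member: ethanesulfonyl cyanide, in which C5 is triply bonded to N6 and singly bonded to the sulfur of an ethylsulfonyl group. The diazo unit is also common to both: a chain of C9, N1 and N7, with C9 doubly bonded to N1, N1 doubly bonded to N7, a formal positive charge on N1 and a formal negative charge on the terminal N7. In each reaction two bonds form: C9-C5 joins the diazo carbon to the cyano carbon, and N7-N6 joins the terminal diazo nitrogen to the cyano nitrogen. C9-N1 drops to a single bond, and C5-N6 is drawn double in the product. The one group that is changed stands on C9, an atom of the new C9-C5 bond: an acetyl group, attached through its carbonyl carbon, in the acetyl member, and a hydrogen atom in the hydrogen member, whose C9 is a methylene end. Each product is a five-membered ring of C5, N6, N7, N1 and C9, with the ethylsulfonyl group on C5. In the acetyl member's product, C9 carries the acetyl group and one hydrogen, with its configuration drawn as a defined stereocentre.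

Gaps of 1.0 kcal/mol or less are left uncalled; the numbers compared are electronic energies in the gas phase; both members' barriers are counted from the separated molecules; the energies at both levels rest on the geometries optimised at B3LYP-D3(BJ)/def2-SVP. The acetyl member's barrier stands at 13.3 kcal/mol and the hydrogen member's at 5.0 kcal/mol at M06-2X/def2-TZVP: the hydrogen member has the lower one, by 8.3 kcal/mol. At ωB97M-V/def2-TZVP one finds a barrier of 12.3 kcal/mol for the acetyl member and of 5.1 kcal/mol for the hydrogen member; the hydrogen member's is the lower by 7.2 kcal/mol. With the change of level the acetyl member's barrier moves by -1.0 kcal/mol and the hydrogen member's by +0.1 kcal/mol: the gap (the hydrogen member's barrier less the acetyl member's) goes from -8.3 kcal/mol to -7.2 kcal/mol and so moves by 1.1 kcal/mol. Among 47 counted pairs that 39 reactions of the class form, a barrier's move has a median size of 1.3 kcal/mol, a gap's move one of 0.4 kcal/mol, and eight of ten gaps move by no more than 1.2 kcal/mol; where the gap is called at M06-2X/def2-TZVP, in 37 pairs, the order holds at ωB97M-V/def2-TZVP in 35, turns in none and is too close to call in 2; this pair is among those counted. With a further pair of the class in view, carry the gap over from M06-2X/def2-TZVP to ωB97M-V/def2-TZVP unchanged and allow 1.2 kcal/mol, which covers eight cases of ten; the barriers themselves move at least twice as far: 1.3 kcal/mol in the median against 0.4 kcal/mol; how true either level is lies outside these numbers. For this pair the gap's move is 1.1 kcal/mol: within the 1.2 kcal/mol of eight in ten; and the order stands: the lower barrier is the hydrogen member's at M06-2X/def2-TZVP and at ωB97M-V/def2-TZVP.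

How often such an estimate holds was counted on some computed cases of the class; for further cases it may hold less often.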